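What did the forecaster have to go on? Only the drawn structures, the bonds that change, the method and the questions asked. It had no computed length, no bond order and no energy.

What do the structures show? One reactant is `C[C-:8](O)[NH+:1]=[CH2:2]`, drawn with a negative formal charge on C8 and a positive one on N1, which is doubly bonded to the methylene carbon C2. C8 also carries a methyl group and a hydroxyl group. The other reactant is `O[CH3:3]`. The product is one molecule, `C[CH:8](O)[NH:1][CH2:2][CH2:3]O`. Setting the two sides next to each other, C8-H3 forms, C3-C2 forms, and C3-H3 breaks. At the saddle point the reacting atoms make a ring of five atoms.

How high did the forecaster think the barrier would be? The forecaster reasoned that a charged reactant giving a saturated, neutral product should release a great deal of energy. It reasoned that breaking a plain carbon-hydrogen bond between the two ends of the first reactant would nevertheless be costly. The forecaster thought that the hydroxyl group on C3 would weaken C3-H3. It thought that the groups on C8 would make that carbon a better taker of the hydrogen. A middling barrier was therefore expected.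

What lengths were expected? The forecaster pictured C3-H3 as only somewhat stretched at the saddle point. It reasoned that the five-atom arrangement would keep C3 and C2 apart, so that C3-C2 should be very long there.

And the look of the transition state? The forecaster argued that the small stretch, the long carbon-carbon contact and the expected energy release should make it early.

The RGD1 data set gives the saddle point and the energies: electronic energies at B3LYP-D3/TZVP in the gas phase, each side as the set optimised it, each molecule on its own. Ours, on the set's geometries, are the bond orders (Wiberg, IAO basis) and the IAO charges, at B3LYP-D3(BJ)/def2-SVP. The set assigned the saddle point to this reaction with a trained classifier, and it reports no path followed from it at a DFT level.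

How long is the breaking bond at the saddle point? The optimised structure has a C3-H3 distance of 1.57 Å at the transition state. Here the forecast of 1.30 Å for C3-H3 came out 0.27 Å too short.

How far apart are the two carbons that are to be joined? The geometry shows a C3-C2 distance of 2.78 Å. On this distance, the forecast of 2.65 Å for C3-C2 came out 0.13 Å too short, which counts as a hit.

Where does the hydrogen stand with respect to C8? The same structure has a C8-H3 distance of 1.28 Å.

What do the bond orders say? They show C8-H3 with a bond order of 0.58, C3-H3 with a bond order of 0.37 and C3-C2 with a bond order of 0.32. The bond between the formerly charged atoms appears as C8-N1 with a bond order of 1.04.

How far has each bond come? For the two bonds to hydrogen, C8-H3 stands at 63% of its change in bond order, and C3-H3 stands at 62% of its change in bond order. For the carbon-carbon bond, C3-C2 stands at 33% of its change in bond order. C8-H3 is further along than C3-C2 at the transition state, and at the transition state, C3-H3 is further along than C3-C2. The unevenness is expressed by a synchronicity of 0.81 at the transition state.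

Where does that place the transition state? On average the three forming and breaking bonds stand at 52% of their change in bond order at the transition state. The blind forecast that the transition state would be early does not hold: this is a central transition state.

What of the energies? The data set has a -57.4 kcal/mol reaction energy. For the way back it has a reverse barrier above the product that comes to 82.5 kcal/mol. In the forward direction the calculation finds a barrier of 25.1 kcal/mol above the separate reactants. As to that height, the blind forecast of 25.0 kcal/mol for the barrier came out 0.1 kcal/mol too low, which counts as a hit.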